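`c1ccc([N-:5][N+:6]#[CH:4])cc1.c1coc(C[C:3]#[CH:9])n1>>c1ccc(-[n:5]2[n:6][cH:4][c:3](Cc3ncco3)[cH:9]2)cc1`

`c1ccc([N-:5][N+:6]#[CH:4])cc1.FC(F)(F)C[C:3]#[CH:9]>>FC(F)(F)C[c:3]1[cH:4][n:6][n:5](-c2ccccc2)[cH:9]1`

Read from left to right, both reactions drawn here are of one class: each is a 1,3-dipolar cycloaddition of a nitrile imine to an alkyne.

Same in both: the nitrile imine, which carries a phenyl ring. C4 bears one hydrogen and is drawn triple-bonded to N6, which has the formal plus charge. N6 is joined to N5, which has the formal minus charge and the phenyl ring. Also the same: the core of the alkyne partner, a terminal alkyne. C9 is its end carbon and bears hydrogen; C3 is its inner carbon, triple-bonded to C9 and joined to a methylene carbon.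

Two bonds form, C4-C3 and N5-C9: the carbon end of the nitrile imine closes onto the inner alkyne carbon, and the nitrogen end onto the terminal one. No bond breaks as drawn.

The one change is the group on that methylene carbon. The oxazol-2-yl member has an oxazole ring there, attached through the ring carbon between its oxygen and its nitrogen. The trifluoromethyl member has a trifluoromethyl group there. In each member the group sits one atom away from C3, with the methylene carbon in between, and no bond to the group forms or breaks.

Each product is a pyrazole, a five-membered ring with two adjacent nitrogens. The phenyl ring stays on N5, and C3, the ring atom between C4 and C9, keeps the methylene carbon with its group.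

The barriers are told in electronic energy, in the gas phase; the zero of both barriers is the separated molecules; no structure is optimised anew for either level: the geometries are those of B3LYP-D3(BJ)/def2-SVP; two barriers that lie 1.0 kcal/mol or less apart count as too close to call.

The oxazol-2-yl member's barrier stands at 3.2 kcal/mol and the trifluoromethyl member's at 5.5 kcal/mol at B3LYP-D3(BJ)/def2-SVP: the two lie 2.3 kcal/mol apart, and the oxazol-2-yl member has the lower barrier.

At ωB97M-V/def2-TZVP the calculation gives 7.3 kcal/mol for the oxazol-2-yl member and 8.8 kcal/mol for the trifluoromethyl member; the gap is 1.5 kcal/mol, and the lower barrier is the oxazol-2-yl member's.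

The barriers move by +4.1 kcal/mol for the oxazol-2-yl member and by +3.3 kcal/mol for the trifluoromethyl member between B3LYP-D3(BJ)/def2-SVP and ωB97M-V/def2-TZVP; taken as the trifluoromethyl member's barrier less the oxazol-2-yl member's, the gap is +2.3 kcal/mol at B3LYP-D3(BJ)/def2-SVP and +1.5 kcal/mol at ωB97M-V/def2-TZVP, a move of 0.8 kcal/mol.

For the 35 pairs counted in this class, which 56 reactions make up, a gap moves by 0.3 kcal/mol in the median where a barrier moves by 3.5 kcal/mol (sizes alone), and by 0.9 kcal/mol or less in eight pairs of ten; of the 20 pairs whose gap is called at B3LYP-D3(BJ)/def2-SVP, the order is kept at ωB97M-V/def2-TZVP by 17, turned round by none and too close to call for 3; this pair is among those counted.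

As for a further pair of this class, what the gap is at B3LYP-D3(BJ)/def2-SVP serves as the estimate at ωB97M-V/def2-TZVP, and 0.9 kcal/mol is what eight of ten keep within; against a gap's 0.3 kcal/mol, a barrier's own median move is 3.5 kcal/mol: twice as much or more; how true either level is lies outside these numbers.

For this pair the gap's move is 0.8 kcal/mol: within the 0.9 kcal/mol of eight in ten; the pair's order holds: the oxazol-2-yl member has the lower barrier at B3LYP-D3(BJ)/def2-SVP and at ωB97M-V/def2-TZVP.

How often such an estimate holds was counted on some computed cases of the class; for further cases it may hold less often.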